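Let us begin with what the drawing gives us. In the first partner, `O=[C:9]=[C:1](F)F`, C9 carries the oxygen and C1 carries the two fluorines. In the second partner, `C1COC([C:8]#[CH:2])O1`, C2 carries a hydrogen, and C8 carries a five-membered ring with two oxygens, attached through the ring carbon that stands between them. We draw the product beside them: `O=[C:9]1[C:1](F)(F)[C:8](C2OCCO2)=[CH:2]1`. We compare the two sides atom by atom. C1 is now bonded to C8, and C9 is now bonded to C2, so two new bonds form and a four-membered ring closes. C1-C9 drops to a single bond. C2-C8 is drawn triple on the left of our board and double on the right.

As drawn, from left to right, this step is a [2+2] cycloaddition of a ketene with an alkyne to a cyclobutenone.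

Now we write down where the structures come from. The saddle point and the minima on both sides of it are optimised at B3LYP-D3(BJ)/def2-SVP, and every other level on our board is a single point on those geometries. That leaves us with some open questions. How high is the barrier? How far apart in energy are the two ends of the path? And how far does each number differ from level to level? Unless something else is named, barriers are counted from the complex of the two partners and given in electronic energy, in the gas phase, at B3LYP-D3(BJ)/def2-SVP.

We take the level of the optimisation as our reference. For the climb to the saddle point, the calculation has a barrier that comes to 8.0 kcal/mol above the complex of the two partners, in electronic energy at B3LYP-D3(BJ)/def2-SVP in the gas phase. For the two ends of the path, we write a reaction energy of -68.7 kcal/mol between the minima at the two ends of the path, in electronic energy at B3LYP-D3(BJ)/def2-SVP in the gas phase.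

Next we keep the functional and change the basis set. What does the same saddle point carry now? We find a barrier that comes to 6.1 kcal/mol above the complex of the two partners, in electronic energy at B3LYP-D3(BJ)/6-31G(d)//B3LYP-D3(BJ)/def2-SVP in the gas phase. The ends of the path come with a reaction energy of -70.9 kcal/mol between the minima at the two ends of the path, in electronic energy at B3LYP-D3(BJ)/6-31G(d)//B3LYP-D3(BJ)/def2-SVP in the gas phase. We note the shift beside it: with B3LYP-D3(BJ)/def2-SVP as the reference, B3LYP-D3(BJ)/6-31G(d)//B3LYP-D3(BJ)/def2-SVP gives a barrier, counted from the complex of the two partners, that is 1.9 kcal/mol lower, in electronic energy in the gas phase.

We stay on that basis set and change the functional. What stands in this column? The saddle point carries a barrier that comes to 8.4 kcal/mol above the complex of the two partners, in electronic energy at M06-2X/6-31G(d)//B3LYP-D3(BJ)/def2-SVP in the gas phase. The ends of the path come with a reaction energy of -72.1 kcal/mol between the minima at the two ends of the path, in electronic energy at M06-2X/6-31G(d)//B3LYP-D3(BJ)/def2-SVP in the gas phase. Against our reference, with B3LYP-D3(BJ)/def2-SVP as the reference, M06-2X/6-31G(d)//B3LYP-D3(BJ)/def2-SVP moves the barrier, counted from the complex of the two partners, by no more than 0.4 kcal/mol, in electronic energy in the gas phase: the two values count as about the same.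

One column remains, and we return there to the basis set of the optimisation with another functional. What does this column hold? The saddle point carries a barrier that comes to 10.2 kcal/mol above the complex of the two partners, in electronic energy at ωB97X-D/def2-SVP//B3LYP-D3(BJ)/def2-SVP in the gas phase. The ends of the path come with a reaction energy of -75.8 kcal/mol between the minima at the two ends of the path, in electronic energy at ωB97X-D/def2-SVP//B3LYP-D3(BJ)/def2-SVP in the gas phase. We close the column with its shift: with B3LYP-D3(BJ)/def2-SVP as the reference, ωB97X-D/def2-SVP//B3LYP-D3(BJ)/def2-SVP gives a barrier, counted from the complex of the two partners, that is 2.2 kcal/mol higher, in electronic energy in the gas phase.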